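The 3-pyridyl member: `COC(=O)[N-:2][N+:9](C)=[CH2:3].c1cncc([C:7]#[CH:6])c1>>COC(=O)[N:2]1[N:9](C)[CH2:3][C:7](c2cccnc2)=[CH:6]1`. The methoxymethyl member: `COC(=O)[N-:2][N+:9](C)=[CH2:3].COC[C:7]#[CH:6]>>COC[C:7]1=[CH:6][N:2](C(=O)OC)[N:9](C)[CH2:3]1`. Taken from left to right as drawn, each of the two reactions is a 1,3-dipolar cycloaddition of an azomethine imine to an alkyne.

Both members share one left-hand partner, the azomethine imine. In it, N2 bears a negative formal charge and the methoxycarbonyl group, while N9 bears a positive formal charge and a methyl group and is double-bonded to the methylene carbon C3. The second partner on the left-hand side of each member is a terminal alkyne, with C7 triple-bonded to C6 and the hydrogen on C6. The right-hand side of each member is a single neutral molecule with a five-membered ring made up of N2, N9, C3, C7 and C6. Two bonds form in both reactions: C3-C7 and N2-C6. C3-N9 drops to a single bond, C7-C6 drops from a triple to a double bond, and no bond between labelled atoms is lost. The one group changed is the group on C7. In the 3-pyridyl member it is a pyridine ring joined through a ring carbon; in the methoxymethyl member it is a methoxymethyl group joined through its methylene carbon. On the left-hand side this group stands on an alkyne carbon, and on the right-hand side on a ring carbon of the double bond, so on both sides it sits directly on an atom whose bonds change.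

The reaction energies compared are electronic ones, for the gas phase; which member has the lower, that is the more negative, reaction energy is said only for differences above 1.0 kcal/mol; reactants and products keep the structures optimised at B3LYP-D3(BJ)/def2-SVP, at whichever level their energy is computed; a reaction energy is, for both members, the difference between the separate, relaxed molecules of the two sides, left-hand side subtracted from right-hand side. Taken at B3LYP-D3(BJ)/def2-SVP, the reaction energy is -65.8 kcal/mol in the 3-pyridyl member's case and -70.8 kcal/mol in the methoxymethyl member's: a difference of 5.0 kcal/mol, and the methoxymethyl member lies lower. The 3-pyridyl member's reaction energy at ωB97M-V/def2-TZVP amounts to -63.3 kcal/mol, the methoxymethyl member's to -69.0 kcal/mol; the methoxymethyl member's reaction energy is the lower of the two, by 5.7 kcal/mol. On paper, the methoxymethyl member's reaction forwards and the 3-pyridyl member's backwards add up to an exchange, whose energy is the methoxymethyl member's reaction energy less the 3-pyridyl member's. On going from B3LYP-D3(BJ)/def2-SVP to ωB97M-V/def2-TZVP the reaction energy of the 3-pyridyl member shifts by +2.5 kcal/mol, the one of the methoxymethyl member by +1.8 kcal/mol; the difference reads -5.0 kcal/mol at B3LYP-D3(BJ)/def2-SVP and -5.7 kcal/mol at ωB97M-V/def2-TZVP and so changes by 0.7 kcal/mol. From 257 reactions of this class 263 pairs were formed and counted: one reaction energy shifts by 1.8 kcal/mol and a pair's difference by 0.5 kcal/mol (median sizes); in eight pairs out of ten the difference changes by 0.9 kcal/mol at most; 197 pairs can be ranked at B3LYP-D3(BJ)/def2-SVP, and at ωB97M-V/def2-TZVP the ranking is unchanged in 190, reversed in none and lost, as too close, in 7; the pairs counted for the class include this pair. If a pair is a new one of this class, carry the difference at B3LYP-D3(BJ)/def2-SVP over unchanged; eight times out of ten the difference at ωB97M-V/def2-TZVP lies within 0.9 kcal/mol of that; in 190 of the 197 ranked pairs the lower member stays the same; for a single reaction energy the median shift is 1.8 kcal/mol: at least twice a difference's 0.5 kcal/mol; the counts compare one setting with the other and give no verdict on either level. The rule, applied to this pair, misses by 0.7 kcal/mol, within the 0.9 kcal/mol allowed; the methoxymethyl member stays the lower member, at B3LYP-D3(BJ)/def2-SVP and at ωB97M-V/def2-TZVP.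

How often such an estimate holds was counted on some computed cases of the class; for further cases it may hold less often.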